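The forecaster in this case had no number of the calculation before it: no energy, no length, no bond order. It had the structures, the bonds that change, the level, the medium and the question asked. Those structures are `C[C:2](=[O:4])[CH:3]=[C:5]=[O:9].COC(OC)[C:7](C)=[O:8]>>COC(OC)[C@:7]1(C)[O:4][C:2](C)=[CH:3][C:5](=[O:9])[O:8]1`. The step drawn here, read from left to right, is a [4+2] cycloaddition of an alpha-oxoketene with a carbonyl compound to a 1,3-dioxin-4-one. Partner A is `C[C:2](=[O:4])[CH:3]=[C:5]=[O:9]`, which bears C2, C3, O4, C5 and O9, and partner B is `COC(OC)[C:7](C)=[O:8]`, which bears C7 and O8.

Read off the drawing, C5 is the central carbon of the ketene, double-bonded to both O9 and C3. C3 also carries the acetyl group, whose carbonyl carbon is C2 and whose oxygen is O4. In partner B, C7 carries O8, a methyl group and the dimethoxymethyl group. Two bonds form, O4-C7 and C5-O8. The drawn product holds a six-membered ring with two oxygen atoms. O4-C2, C3-C5 and C7-O8 each drop to a single bond, and C2-C3 rises to a double bond.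

The forecaster reasoned that the acetyl group would make the ketene carbon C5 even more electrophilic. It expected the lone pairs of O8 to make that oxygen the attacking atom. The forecaster pictured a concerted path on which O8 would approach C5 first and O4 would only then swing around to C7. It expected C5-O8 to be a partly formed bond at the transition state. The forecaster pictured O4-C7 there as a long, weak and mostly electrostatic contact. The forecaster thought that the dimethoxymethyl group would make C7 a better acceptor for O4 and that it would slightly dull the donor power of O8. The forecaster reasoned that a ketone partner would be intrinsically harder than an aldehyde. It expected the barrier from the complex to lie above what an aldehyde would give. The forecaster concluded that the transition state would be central overall because the leading bond should have come a good part of its way.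

The geometry is the natural place to begin with the calculation. The optimised saddle point has a single imaginary frequency of 118i cm-1. Of the stretching of the two forming bonds in the imaginary mode, C5-O8 makes up 68%. The ketene carbon and O8 stand at a C5-O8 distance of 2.06 Å at the transition state. The forecast of 1.78 Å for C5-O8 came out 0.28 Å too short. The other new contact shows an O4-C7 distance of 2.24 Å. The forecast of 2.40 Å for O4-C7 came out 0.16 Å too long. For scale, the path runs on to an O4-C7 distance of 1.44 Å at the product end of the path and a C5-O8 distance of 1.38 Å.

Energies enter at this point. Unless something else is named, an energy here is an electronic energy at M06-2X/def2-TZVP on geometries from B3LYP-D3(BJ)/def2-SVP in the gas phase, and a barrier is counted from the complex of the two partners. The saddle-point geometry demands 12.1 kcal/mol of electronic energy to distort partner A into its transition-state shape at B3LYP-D3(BJ)/def2-SVP in the gas phase. The same geometry demands 4.6 kcal/mol of electronic energy to distort partner B into its transition-state shape at B3LYP-D3(BJ)/def2-SVP in the gas phase. Against these costs stands an electronic interaction energy of -18.4 kcal/mol between the two distorted partners at the transition state at B3LYP-D3(BJ)/def2-SVP in the gas phase. Over the step as a whole, next comes a -23.6 kcal/mol reaction energy in electronic energy between the minima at the two ends of the path at M06-2X/def2-TZVP//B3LYP-D3(BJ)/def2-SVP in the gas phase. The question of the climb itself comes last among the energies. The calculation arrives at a 12.5 kcal/mol barrier in electronic energy above the complex of the two partners at M06-2X/def2-TZVP//B3LYP-D3(BJ)/def2-SVP in the gas phase. The blind forecast of 22.0 kcal/mol for the barrier in electronic energy above the complex of the two partners at M06-2X/def2-TZVP//B3LYP-D3(BJ)/def2-SVP in the gas phase came out 9.5 kcal/mol too high.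

The bonds themselves remain to be examined. Bond orders are Wiberg bond orders in the IAO basis and charges are IAO charges, at B3LYP-D3(BJ)/def2-SVP. How far have they come at the saddle point? The two new bonds show a bond order of 0.13 for O4-C7 at the transition state and a bond order of 0.22 for C5-O8. Within partner A the saddle point has a bond order of 1.18 for C2-C3, a bond order of 1.66 for O4-C2 and a bond order of 1.48 for C3-C5. The carbonyl of partner B shows a bond order of 1.69 for C7-O8. Set against the whole path, O4-C7 stands at 14% of its change in bond order, and C5-O8 stands at 22% of its change in bond order. On average the two forming bonds stand at 18% of their change in bond order. The blind forecast that the transition state would be central does not hold: this is an early transition state.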